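Bonds to make and break in `CCC[C@@H:2]1[CH2:9][CH:3]=[N:8]1>>CCC/[CH:2]=[N:8]\[CH:3]=[CH2:9]`: C9-C2 breaks, C9-C3 rises to a double bond, N8-C2 rises to a double bond, and C3-N8 drops to a single bond. The drawn reactant has a ring of four atoms. C2 carries the propyl chain and keeps it in the product. With C9-C2 lost, the old ring atoms form an open chain: C2 joined to N8, N8 to C3, C3 to C9. As drawn, from left to right, this step is a four-electron ring opening of a 1-azetine.

For this one saddle point, what do I write down as "the barrier"? How high is it in bare electronic energy, how far does each further kind of energy move it, and where does the step end up?

Convention for these notes: energies are given in electronic energy at ωB97M-V/def2-TZVP//B3LYP-D3(BJ)/def2-SVP in the gas phase, unless something else is named, and a barrier is counted from the reactant at its lowest located minimum. Start from the bare quantity: the calculation gives this step a barrier of 40.2 kcal/mol in electronic energy above the reactant at its lowest located minimum at ωB97M-V/def2-TZVP//B3LYP-D3(BJ)/def2-SVP in the gas phase.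

The next term on the ladder is zero-point energy. Zero-point energy is the vibrational energy that a molecule keeps even in its lowest vibrational state. With it included, the step has a barrier of 38.3 kcal/mol in electronic energy with zero-point energy above the reactant at its lowest located minimum at ωB97M-V/def2-TZVP//B3LYP-D3(BJ)/def2-SVP in the gas phase. Going from electronic energy to electronic energy with zero-point energy at B3LYP-D3(BJ)/def2-SVP in the gas phase lowers the barrier, counted from the reactant at its lowest located minimum, by 1.8 kcal/mol.

Enthalpy is the next rung, and there the step has a barrier of 38.3 kcal/mol in enthalpy above the reactant at its lowest located minimum at ωB97M-V/def2-TZVP//B3LYP-D3(BJ)/def2-SVP in the gas phase. Going from electronic energy to enthalpy at B3LYP-D3(BJ)/def2-SVP in the gas phase lowers the barrier, counted from the reactant at its lowest located minimum, by 1.9 kcal/mol.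

On to free energy with plain harmonic modes, where the step has a barrier of 38.4 kcal/mol in free energy (harmonic, 1 atm) above the reactant at its lowest located minimum at ωB97M-V/def2-TZVP//B3LYP-D3(BJ)/def2-SVP in the gas phase. Going from electronic energy to free energy (harmonic, 1 atm) at B3LYP-D3(BJ)/def2-SVP in the gas phase lowers the barrier, counted from the reactant at its lowest located minimum, by 1.7 kcal/mol. Then the standard state changes, and the step carries a barrier of 38.4 kcal/mol in free energy (harmonic, 1 M) above the reactant at its lowest located minimum at ωB97M-V/def2-TZVP//B3LYP-D3(BJ)/def2-SVP in the gas phase. Going from electronic energy to free energy (harmonic, 1 M) at B3LYP-D3(BJ)/def2-SVP in the gas phase lowers the barrier, counted from the reactant at its lowest located minimum, by 1.7 kcal/mol.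

Now the low modes get the treatment after Grimme, and the step has a barrier of 38.4 kcal/mol in free energy (low modes after Grimme, 1 atm) above the reactant at its lowest located minimum at ωB97M-V/def2-TZVP//B3LYP-D3(BJ)/def2-SVP in the gas phase. Going from electronic energy to free energy (low modes after Grimme, 1 atm) at B3LYP-D3(BJ)/def2-SVP in the gas phase lowers the barrier, counted from the reactant at its lowest located minimum, by 1.8 kcal/mol. The last rung swaps the standard state again and carries a barrier of 38.4 kcal/mol in free energy (low modes after Grimme, 1 M) above the reactant at its lowest located minimum at ωB97M-V/def2-TZVP//B3LYP-D3(BJ)/def2-SVP in the gas phase. Going from electronic energy to free energy (low modes after Grimme, 1 M) at B3LYP-D3(BJ)/def2-SVP in the gas phase lowers the barrier, counted from the reactant at its lowest located minimum, by 1.8 kcal/mol.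

That closes the ladder for the saddle point. Now the other end of the step. The step has a reaction energy in electronic energy between the minima at the two ends of the path at ωB97M-V/def2-TZVP//B3LYP-D3(BJ)/def2-SVP in the gas phase that comes to -2.2 kcal/mol. The same step has a reaction energy in electronic energy between the minima at the two ends of the path at B3LYP-D3(BJ)/def2-SVP in the gas phase that comes to -6.6 kcal/mol.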